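The trifluoromethyl member is drawn as `[CH2:5]=[S+:3][O-:8].C[C:4](C)=[CH:6]C(F)(F)F>>C[C:4]1(C)[CH2:5][S:3][O:8][C@@H:6]1C(F)(F)F`, and the difluoromethyl member as `[CH2:5]=[S+:3][O-:8].C[C:4](C)=[CH:6]C(F)F>>C[C:4]1(C)[CH2:5][S:3][O:8][C@@H:6]1C(F)F`. The two reactions drawn here belong to one class: read from left to right, each is a 1,3-dipolar cycloaddition of a sulfine (a thiocarbonyl oxide) to an alkene.

Both the trifluoromethyl member and the difluoromethyl member start from the same sulfine, in which the methylene carbon C5 is double-bonded to S3 and S3 carries O8. The drawing gives S3 a formal positive charge and O8 a formal negative charge. The alkene of each member has a double bond between C4 and C6. C4 bears two methyl groups, and C6 bears a hydrogen and a fluorinated group. In both reactions, two new bonds form: C5-C4 and O8-C6. The two ends of the sulfine, C5 and O8, thereby add across the alkene. C5-S3 drops to a single bond, and C4-C6 drops to a single bond. The one group that differs stands on C6, an atom that forms one of the new bonds: the trifluoromethyl member has a carbon with three fluorines there, and the difluoromethyl member has a carbon with two fluorines and a hydrogen. Each product is an uncharged saturated five-membered ring, running through C4, C5, S3, O8 and C6, that keeps the fluorinated group on C6.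

Both kinds of energy rest on the geometries computed at B3LYP-D3(BJ)/def2-SVP, and the harmonic frequencies are computed there too; which barrier is the lower is said only for gaps over 1.0 kcal/mol; a barrier means, for both members, the height above the separated molecules; the numbers compared are barriers at B3LYP-D3(BJ)/def2-SVP in the gas phase; 298.15 K and 1 atm, ideal gas, are the conditions of the free energies; two freely moving molecules have become one body at the saddle point, which trades translation and rotation for vibration, and the free energy counts this trade where the electronic energy does not. The barriers in electronic energy are 11.5 kcal/mol for the trifluoromethyl member and 9.2 kcal/mol for the difluoromethyl member, a gap of 2.3 kcal/mol with the difluoromethyl member as the lower. In free energy the barrier is 27.1 kcal/mol for the trifluoromethyl member and 24.6 kcal/mol for the difluoromethyl member: the difluoromethyl member has the lower one, by 2.5 kcal/mol. With the change of the kind of energy the trifluoromethyl member's barrier moves by +15.6 kcal/mol and the difluoromethyl member's by +15.4 kcal/mol; the gap, the difluoromethyl member's barrier less the trifluoromethyl member's, goes from -2.3 kcal/mol to -2.5 kcal/mol: a move of 0.2 kcal/mol. For the 436 pairs counted in this class, which 356 reactions make up, the same change of the kind of energy moves a barrier by 14.8 kcal/mol in the median and a pair's gap by 0.4 kcal/mol, sizes without sign; eight of ten gaps move by 0.8 kcal/mol or less; among the 297 pairs with a called gap in electronic energy the order is the same in free energy for 245, the other way round for none and too close to call for 52; this pair is among those counted. If a further pair of this class is in question, the gap in electronic energy carries over to free energy as it is, within 0.8 kcal/mol in eight cases of ten; a single barrier is another matter: its median move, 14.8 kcal/mol, is at least twice the gap's, 0.4 kcal/mol; what is counted is how the change of the kind of energy carries through a pair, not the error of the harmonic treatment. For this pair the gap's move is 0.2 kcal/mol: within the 0.8 kcal/mol of eight in ten; the order of the two holds, with the difluoromethyl member the lower in electronic energy as in free energy.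

How often such an estimate holds was counted on some computed cases of the class; for further cases it may hold less often.

Oxidised sulfur needs a larger basis than def2-SVP. On the same geometries the more reliable ωB97M-V/def2-TZVP gives electronic barriers of 23.9 kcal/mol for the trifluoromethyl member and 21.6 kcal/mol for the difluoromethyl member.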